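We write the step on the board, `[CH2:8]=[N+:4]=[N-:7].C[C:2]#[C:5]c1ccc(Cl)cc1>>C[C:2]1=[C:5](c2ccc(Cl)cc2)[CH2:8][N:4]=[N:7]1`, and we start with the groups on the reacting atoms. C8 carries two hydrogens, and N4 stands between C8 and N7. C2 carries a methyl group, and C5 carries the para-chlorophenyl ring. As drawn, from left to right, this step is a 1,3-dipolar cycloaddition of a diazo compound to an alkyne. Two bonds form, C8-C5 and N7-C2, while C8-N4 drops to a single bond and C2-C5 drops to a double bond. Five atoms make up the new ring: C2, C5, C8, N4 and N7.

What height should we look for? The forecaster reasoned that an alkyne with a group on each carbon would be a poorer partner than a terminal one. It reasoned that the methyl group would raise the alkyne's orbital energies. It expected the aryl conjugation to be partly disrupted as C5 bent away from linear. The forecaster expected a barrier somewhat above that of the parent pair, diazomethane and acetylene.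

And the other end of the step? The forecaster reasoned that two pi bonds would be traded for two new sigma bonds. It expected the step to run downhill, with the new ring and a weak nitrogen-nitrogen linkage tempering the gain.

Let us fix our convention: unless something else is named, barriers are counted from the separated molecules and given in electronic energy, in the gas phase, at ωB97M-V/def2-TZVP//B3LYP-D3(BJ)/def2-SVP. For our saddle point the calculation gives a 19.0 kcal/mol barrier above the separated molecules, in electronic energy at ωB97M-V/def2-TZVP//B3LYP-D3(BJ)/def2-SVP in the gas phase. The blind forecast of 15.0 kcal/mol for the barrier in electronic energy above the separated molecules at ωB97M-V/def2-TZVP//B3LYP-D3(BJ)/def2-SVP in the gas phase lies 4.0 kcal/mol under the calculated value.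

Now the starting point of the count. The two partners also form a complex at the reactant end of the path, and we can treat that minimum as a zero of its own. From there we read a 22.6 kcal/mol barrier above the complex of the two partners, in electronic energy at ωB97M-V/def2-TZVP//B3LYP-D3(BJ)/def2-SVP in the gas phase. We also want the gap between the two zeros on the geometry's own footing. Counted from the complex of the two partners the barrier in electronic energy at B3LYP-D3(BJ)/def2-SVP in the gas phase is 5.0 kcal/mol higher than counted from the separated molecules. One caution: in a basis of this size each partner borrows the other's basis functions once the two are close, which lowers the complex and the transition state by a few kcal/mol against the separated molecules (basis-set superposition).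

Next we keep the structures and change the level. Level after level on the same structures (the saddle point and the minima on both sides, from B3LYP-D3(BJ)/def2-SVP), the barrier in electronic energy above the separated molecules in the gas phase reads 16.2 kcal/mol at B3LYP-D3(BJ)/def2-SVP, 20.7 kcal/mol at B3LYP/6-31G(d), 17.5 kcal/mol at M06-2X/6-31G(d), 19.5 kcal/mol at ωB97X-D/6-311+G(d,p) and 19.0 kcal/mol at ωB97M-V/def2-TZVP. Let us take the shifts one at a time. Going from B3LYP-D3(BJ)/def2-SVP to B3LYP/6-31G(d)//B3LYP-D3(BJ)/def2-SVP, in electronic energy in the gas phase, raises the barrier, counted from the separated molecules, by 4.5 kcal/mol. Then, going from B3LYP-D3(BJ)/def2-SVP to M06-2X/6-31G(d)//B3LYP-D3(BJ)/def2-SVP, in electronic energy in the gas phase, raises the barrier, counted from the separated molecules, by 1.3 kcal/mol. Finally, going from B3LYP-D3(BJ)/def2-SVP to ωB97X-D/6-311+G(d,p)//B3LYP-D3(BJ)/def2-SVP, in electronic energy in the gas phase, raises the barrier, counted from the separated molecules, by 3.3 kcal/mol.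

Where does the step lead? The separated sides give a -55.4 kcal/mol reaction energy between the separate, relaxed molecules of the two sides, in electronic energy at ωB97M-V/def2-TZVP//B3LYP-D3(BJ)/def2-SVP in the gas phase. The blind forecast of -42.0 kcal/mol for the reaction energy in electronic energy between the separate, relaxed molecules of the two sides at ωB97M-V/def2-TZVP//B3LYP-D3(BJ)/def2-SVP in the gas phase lies 13.4 kcal/mol over the calculated value. The path itself has a -51.8 kcal/mol reaction energy between the minima at the two ends of the path, in electronic energy at ωB97M-V/def2-TZVP//B3LYP-D3(BJ)/def2-SVP in the gas phase. The geometry's own level has a -48.0 kcal/mol reaction energy between the minima at the two ends of the path, in electronic energy at B3LYP-D3(BJ)/def2-SVP in the gas phase.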